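Look at the drawing. `C[C@H]1C([NH:4][c:3]2[n:8]([n:2]cc2[C@@H](c2ccc(cc2)Oc2ccccc2)S1)-[c:5]1[c:6]([CH3:7])ccc[cH:9]1)=O` Start at the phenoxy end: an outer benzene ring, an oxygen, then a second benzene ring, joined at its para position to a carbon that also bears sulfur. You are now inside a seven-membered ring. Follow it through the sulfur to the carbon with the methyl group, then through the amide carbonyl to the nitrogen carrying H4. That nitrogen sits on C3 of a fused pyrazole. Cross the pyrazole and you reach N8, bonded to C5 of the last benzene ring. What moves here? The bond N8-C5 is the one that turns. The motion is a rotation about the bond between two aromatic rings, through the plane. Which atoms flank that bond? Of the four atoms beside the axis, C3 belongs to a fused ring, N2 is bare, C6 bears a methyl group and C9 bears a hydrogen. Energies and geometries were computed with a neural network potential, OrbMol v2.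

Looking only at the drawing, the forecaster reasoned that in the specified flat form the methyl on C6 sat beside N2, a bare nitrogen offering only a lone pair, with the wide exterior angles of the five-membered ring giving it room. That contact was judged cheap, and the forecaster supposed that a small in-plane splay of the methyl and a rotation of its hydrogens would relieve it further. The harder contact was placed on the other side, where the seven-membered ring held the lactam nitrogen with its carbonyl turned away and H4 pointing at the aryl ring, leaving H9 and H4 to collide. The forecaster allowed that slight pyramidalisation at that nitrogen and a pucker of the fused ring would soften this collision. At the start, the methyl and the lactam nitrogen together were thought to push the rings well out of plane, since conjugation across the bond seemed too weak to flatten them, though the little that existed would return in the flat form and trim the barrier. The forecaster settled on a moderate barrier, well below that of the opposite passage with the methyl against the lactam side.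

Now turn to the calculation. What does the passage cost? Values are gas-phase electronic energy, measured from the starting form. The motion climbs a 7.9 kcal/mol barrier. The path started from a single starting conformer. For the barrier the guess came to 8.5 kcal/mol, 0.6 kcal/mol too high. The end lies at 0.2 kcal/mol against the start, which counts as level. The potential imitates ωB97M-V in def2-TZVPD. Which atoms meet? At the saddle point C3 faces C9 and N2 faces C6. At the transition state, where C3 meets C9, H4···H9 is down to 2.07 Å. Where N2 passes C6, the nearest approach is N2···H7 at 2.50 Å. How far does the axis turn? At the transition state the twist about N8-C5 comes to 4°; it is about 60° in the first minimum and about 60° in the second minimum. The guess for the twist at the start, 67°, lay about 7° too wide. The torsion angle C3-N8-C5-C6 is 176° in the transition structure. Does the framework respond? N8-C5 is 1.44 Å at the saddle point, against 1.43 Å in the first minimum and 1.43 Å in the second minimum. The angle C3-N8-C5 runs from 127° in the first minimum to 131° in the transition state and to 127° in the second minimum. Only this passage was computed, not the one that brings C3 past C6.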